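The bonds to be made and broken are read from the reaction `CC(C)(C)[S@@:6](=[O:3])[S:8][CH2:4]c1ccc(F)cc1>>CC(C)(C)[S:6][OH:3].Fc1ccc([CH:4]=[S:8])cc1`. The step drawn here, read from left to right, is a syn elimination of a thiosulfinate over five centres, giving a thiocarbonyl compound and a sulfenic acid. One bond forms, H4-O3, and two bonds break, H4-C4 and S8-S6. The reactant is a single molecule in which S6 carries a tert-butyl group, a doubly bonded O3 and S8, and S6 is a stereocentre as drawn. S8 is a divalent sulfur that links S6 to C4. C4 is a benzylic methylene carbon: besides S8 it bears H4, a second hydrogen and a benzene ring with a fluorine para to C4. H4 passes from C4 to O3, the oxygen on the sulfur at the far side of S8. At the saddle point the reacting atoms C4, H4, O3, S6 and S8 form a ring of five atoms. S6-O3 drops to a single bond, and O3 has two neighbours in the product, S6 and the former H4. C4-S8 rises to a double bond. Loss of the sulfur-sulfur link gives two molecules. One is the sulfenic acid, in which S6 has two neighbours, the tert-butyl group and the hydroxyl oxygen O3. The other is the thiocarbonyl compound, in which S8 is a terminal sulfur and C4 bears S8, one hydrogen and the fluorinated ring. A solvent model enters by single points alone, on the geometries optimised in the gas phase; the level is B3LYP-D3(BJ)/def2-SVP throughout, and the kind of energy is electronic; every barrier is taken from the reactant at its lowest located minimum. For this step the calculation gives a barrier of 15.7 kcal/mol in a conductor-like polarizable continuum model of acetonitrile and of 15.2 kcal/mol in the SMD (solvation model based on density) continuum model of acetonitrile: a change of -0.5 kcal/mol. Taking the 96 counted steps of the class together, eight of ten shifts lie from -0.7 kcal/mol to -0.3 kcal/mol, around a median of -0.5 kcal/mol; this step belongs to those counted and lies within that span. Where a further step of this class comes in, its barrier in the conductor-like model of acetonitrile less 0.5 kcal/mol stands for the one in the SMD model of acetonitrile, in most cases within 0.2 kcal/mol, the span's greatest distance from the median; the margin tells how well the one model's barrier can stand in for the other's, nothing on either model's accuracy. Put to this step, the rule gives 15.7 kcal/mol less 0.5 kcal/mol, or 15.2 kcal/mol: to the tenth the barrier computed in the SMD model of acetonitrile; without the 0.5 kcal/mol of the rule the gap is 0.5 kcal/mol.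

How often such an estimate holds was counted on some computed cases of the class; for further cases it may hold less often.

A basis as small as def2-SVP describes oxidised sulfur poorly. On the same geometries the more reliable ωB97M-V/def2-TZVP puts this step's gas-phase barrier 10.2 kcal/mol higher than B3LYP-D3(BJ)/def2-SVP does.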